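In the labelled reaction `Brc1ccc([C:5]#[CH:9])cc1.C[S:6][OH:1]>>C[S@@:6]([C:5](c1ccc(Br)cc1)=[CH2:9])=[O:1]`, C9-H1 forms, C5-S6 forms and O1-H1 breaks. As drawn, from left to right, this step is a syn addition of a sulfenic acid to an alkyne over five centres, giving the vinyl sulfoxide.

On the left stands an aryl alkyne, `[CH:9]#[C:5]c1ccc(Br)cc1`, whose benzene ring carries bromine para to the ring's link to the alkyne carbon C5. C9, the other alkyne carbon, is the end of the chain and bears one hydrogen. Its partner, `C[S:6][OH:1]`, is the sulfenic acid with a methyl group on S6; S6 is bonded to O1, and O1 bears H1. On the right stands the vinyl sulfoxide `[CH2:9]=[C:5](c1ccc(Br)cc1)[S@:6](C)=[O:1]`. H1 passes from O1 to C9: C9-H1 is a new bond and O1-H1 is lost. C5-S6 is also new, and S6 now carries the methyl group, O1 and C5. C9-C5, triple in the alkyne, is drawn double in the product. C5 bears the aryl ring and S6, while C9 is a methylene end with the former H1 and the hydrogen it already had. The sulfur-oxygen link, single in the acid, is drawn double in the sulfoxide, and S6 is drawn with a defined configuration.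

The geometries come from B3LYP-D3(BJ)/def2-SVP and stay the same at both levels; all energies are electronic energies in the gas phase; reaction energies are differences between the separate, relaxed molecules of the two sides. This step's reaction energy is -18.7 kcal/mol at B3LYP/def2-SVP and -26.7 kcal/mol at B3LYP-D3(BJ)/def2-SVP: a shift of -8.0 kcal/mol. Within the class, over 289 counted steps, the shift has a median of -7.2 kcal/mol, eight of ten from -9.7 kcal/mol to -5.6 kcal/mol; among those counted, this step lies inside that span. On a further step of the class, the estimate of the reaction energy at B3LYP-D3(BJ)/def2-SVP is the value at B3LYP/def2-SVP less 7.2 kcal/mol, allowing 2.5 kcal/mol, that span's farthest reach from its median; such a margin covers the move from one level to the other and says nothing of the error left at the second. On this step: -18.7 kcal/mol less 7.2 kcal/mol gives -25.9 kcal/mol; the calculation at B3LYP-D3(BJ)/def2-SVP has -26.7 kcal/mol; the difference, 0.8 kcal/mol, is inside the margin.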